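`FC(F)(F)/[CH:1]=[CH:2]/[CH:4]=[CH2:5].Fc1ccc(C[CH:8]=[O:6])cc1`

Two new bonds have to be made in this step, C5-C8 and C1-O6: `FC(F)(F)/[CH:1]=[CH:2]/[CH:4]=[CH2:5].Fc1ccc(C[CH:8]=[O:6])cc1>>Fc1ccc(C[C@@H:8]2[CH2:5][CH:4]=[CH:2][C@@H:1](C(F)(F)F)[O:6]2)cc1`. The partners are the diene `[CH2:5]=[CH:4]/[CH:2]=[CH:1]/C(F)(F)F` and the aldehyde `[O:6]=[CH:8]Cc1ccc(F)cc1`. The diene runs from C1, which carries the trifluoromethyl group, through C2 and C4 to the methylene end C5. The aldehyde carbon C8 carries the fluorophenylmethyl group and is double-bonded to O6. C5 attaches to C8 and C1 attaches to O6, so a ring closes through C8, C5, C4, C2, C1 and O6. The product of this ring closure is `Fc1ccc(C[C@@H:8]2[CH2:5][CH:4]=[CH:2][C@@H:1](C(F)(F)F)[O:6]2)cc1`. In the same step, C4-C2 rises to a double bond, while C5-C4, C2-C1 and C8-O6 each drop to a single bond. The step drawn here, read from left to right, is a hetero-Diels-Alder reaction of a diene with a heterodienophile. At the saddle point the six reacting atoms form a ring, and the transition state is exo.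

How high is the barrier at this saddle point? What number does each of several levels of theory assign to the same structures? The setting, unless another is named: electronic energy, ωB97M-V/def2-TZVP//B3LYP-D3(BJ)/def2-SVP, the gas phase, with a barrier measured from the separated molecules. For this saddle point the calculation gives a barrier of 25.6 kcal/mol at ωB97M-V/def2-TZVP//B3LYP-D3(BJ)/def2-SVP in the gas phase, in electronic energy, above the separated molecules.

The next question concerns the level of theory alone, with the structures held fixed. One set of structures, the saddle point and the minima on both sides as optimised at B3LYP-D3(BJ)/def2-SVP, gives a barrier in electronic energy above the separated molecules in the gas phase of 18.8 kcal/mol at B3LYP-D3(BJ)/def2-SVP, 29.2 kcal/mol at B3LYP/6-31G(d), 24.1 kcal/mol at M06-2X/6-311+G(d,p), 27.5 kcal/mol at ωB97X-D/def2-TZVP and 25.6 kcal/mol at ωB97M-V/def2-TZVP. Each value can now be read against the level that optimised the structures, which serves as the reference. In the first comparison, from B3LYP-D3(BJ)/def2-SVP to B3LYP/6-31G(d)//B3LYP-D3(BJ)/def2-SVP the barrier, counted from the separated molecules, rises by 10.4 kcal/mol; both barriers are in electronic energy in the gas phase. In the second, from B3LYP-D3(BJ)/def2-SVP to M06-2X/6-311+G(d,p)//B3LYP-D3(BJ)/def2-SVP the barrier, counted from the separated molecules, rises by 5.3 kcal/mol; both barriers are in electronic energy in the gas phase. In the third, from B3LYP-D3(BJ)/def2-SVP to ωB97X-D/def2-TZVP//B3LYP-D3(BJ)/def2-SVP the barrier, counted from the separated molecules, rises by 8.7 kcal/mol; both barriers are in electronic energy in the gas phase.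

Where does the step lead once the ring has closed? The step has a reaction energy of -24.3 kcal/mol at B3LYP-D3(BJ)/def2-SVP in the gas phase, in electronic energy, between the minima at the two ends of the path. It also has a reaction energy of -26.4 kcal/mol at ωB97M-V/def2-TZVP//B3LYP-D3(BJ)/def2-SVP in the gas phase, in electronic energy, between the minima at the two ends of the path.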